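Here is the step as drawn: `C[C:4]([CH3:10])=[C:2](C)[N-:5][N+:7]#[C:9]C(F)F>>C[C:4](=[CH2:10])/[C:2](C)=[N:5]\[N:7]=[CH:9]\C(F)F`. Read the groups around the reacting atoms. C9 carries a difluoromethyl group and is bonded to N7, which has the formal plus charge, and N5 next to it has the formal minus charge. C10 is a methyl carbon on C4. C4 bears a second methyl group and is double-bonded to C2, and C2 holds a methyl group of its own as well as N5.

Which bonds must change? H10-C10 breaks and H10-C9 forms. Along the chain, C10-C4 rises to a double bond, C4-C2 drops to a single bond and C2-N5 rises to a double bond. N7-C9, drawn triple on the left, is drawn double on the right.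

As drawn, from left to right, this step is a [1,6] shift of hydrogen from a methyl group, cis to the dipole on the far carbon of the vinyl group, to the nitrile carbon of an N-vinyl nitrile imine, giving an azine. This shift is one of two rival steps of this nitrile imine, and this calculation does not show it to beat the other, ring closure to a 4H-pyrazole.

So what is open? How high is the saddle point, how much energy does the step release, and how far do those numbers differ from level to level? The saddle point and the minima on both sides were optimised at B3LYP-D3(BJ)/def2-SVP, and every other level here is a single point on those geometries.

The setting, unless another is named: electronic energy, B3LYP-D3(BJ)/def2-SVP, the gas phase, with a barrier measured from the reactant at its lowest located minimum. For the shift of H10, the calculation gives a 23.9 kcal/mol barrier above the reactant at its lowest located minimum, in electronic energy at B3LYP-D3(BJ)/def2-SVP in the gas phase. From reactant to azine, you get a reaction energy that comes to -22.0 kcal/mol between the reactant and the product, each at its lowest located minimum, in electronic energy at B3LYP-D3(BJ)/def2-SVP in the gas phase.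

What happens if you leave out the dispersion term? The saddle point then stands at a 25.5 kcal/mol barrier above the reactant at its lowest located minimum, in electronic energy at B3LYP/def2-SVP//B3LYP-D3(BJ)/def2-SVP in the gas phase. The azine comes with a reaction energy that comes to -20.9 kcal/mol between the reactant and the product, each at its lowest located minimum, in electronic energy at B3LYP/def2-SVP//B3LYP-D3(BJ)/def2-SVP in the gas phase. At B3LYP-D3(BJ)/def2-SVP, in electronic energy, the D3(BJ) dispersion term lowers the barrier, counted from the reactant at its lowest located minimum, by 1.6 kcal/mol.

Now keep the dispersion term and change the basis set. That calculation has a 23.5 kcal/mol barrier above the reactant at its lowest located minimum, in electronic energy at B3LYP-D3(BJ)/6-31G(d)//B3LYP-D3(BJ)/def2-SVP in the gas phase. For the whole step, you read a reaction energy that comes to -23.8 kcal/mol between the reactant and the product, each at its lowest located minimum, in electronic energy at B3LYP-D3(BJ)/6-31G(d)//B3LYP-D3(BJ)/def2-SVP in the gas phase. From B3LYP-D3(BJ)/def2-SVP to B3LYP-D3(BJ)/6-31G(d)//B3LYP-D3(BJ)/def2-SVP the barrier, counted from the reactant at its lowest located minimum, moves by 0.4 kcal/mol: the two values count as about the same; both barriers are in electronic energy in the gas phase.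

What about another functional, taken with two basis sets? With the first you find a 25.9 kcal/mol barrier above the reactant at its lowest located minimum, in electronic energy at M06-2X/6-311+G(d,p)//B3LYP-D3(BJ)/def2-SVP in the gas phase. The azine stands at a reaction energy that comes to -27.3 kcal/mol between the reactant and the product, each at its lowest located minimum, in electronic energy at M06-2X/6-311+G(d,p)//B3LYP-D3(BJ)/def2-SVP in the gas phase. From B3LYP-D3(BJ)/def2-SVP to M06-2X/6-311+G(d,p)//B3LYP-D3(BJ)/def2-SVP the barrier, counted from the reactant at its lowest located minimum, rises by 2.0 kcal/mol; both barriers are in electronic energy in the gas phase.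

With the second basis set, the saddle point has a 27.2 kcal/mol barrier above the reactant at its lowest located minimum, in electronic energy at M06-2X/def2-TZVP//B3LYP-D3(BJ)/def2-SVP in the gas phase. The step as a whole has a reaction energy that comes to -25.8 kcal/mol between the reactant and the product, each at its lowest located minimum, in electronic energy at M06-2X/def2-TZVP//B3LYP-D3(BJ)/def2-SVP in the gas phase. From B3LYP-D3(BJ)/def2-SVP to M06-2X/def2-TZVP//B3LYP-D3(BJ)/def2-SVP the barrier, counted from the reactant at its lowest located minimum, rises by 3.3 kcal/mol; both barriers are in electronic energy in the gas phase.

One functional remains. Its calculation yields a 23.5 kcal/mol barrier above the reactant at its lowest located minimum, in electronic energy at PBE0-D3(BJ)/def2-TZVP//B3LYP-D3(BJ)/def2-SVP in the gas phase. On the product side, you have a reaction energy that comes to -22.3 kcal/mol between the reactant and the product, each at its lowest located minimum, in electronic energy at PBE0-D3(BJ)/def2-TZVP//B3LYP-D3(BJ)/def2-SVP in the gas phase. From B3LYP-D3(BJ)/def2-SVP to PBE0-D3(BJ)/def2-TZVP//B3LYP-D3(BJ)/def2-SVP the barrier, counted from the reactant at its lowest located minimum, moves by 0.4 kcal/mol: the two values count as about the same; both barriers are in electronic energy in the gas phase.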